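`CC(=O)c1cccc([C:6]#[N+:9][S-:4])c1.[CH:2]#[CH:1]`

To find the bonds that have to be made between C6, C2, S4 and C1, you read the reaction as drawn: `CC(=O)c1cccc([C:6]#[N+:9][S-:4])c1.[CH:2]#[CH:1]>>CC(=O)c1cccc(-[c:6]2[n:9][s:4][cH:1][cH:2]2)c1`. As drawn, from left to right, this step is a 1,3-dipolar cycloaddition of a nitrile sulfide to an alkyne.

What is the molecule on the left? It is a benzene ring with two substituents, meta to each other, so one ring carbon bearing a hydrogen stands between them. One substituent is an acetyl group, and it appears unaltered on the right-hand side. The other is the nitrile sulfide unit, a chain of three atoms. C6 is the carbon bound to the benzene ring. N9 stands in the middle, joined to C6 by a triple bond and carrying the formal positive charge. S4 is the terminal atom and carries the formal negative charge.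

And the partner? It is ethyne: C2 and C1 are joined by a triple bond, and each bears one hydrogen atom.

Which atom bonds to which? The carbon end of the chain, C6, bonds to C2, and the sulfur end, S4, bonds to C1. Those are the two new bonds, C6-C2 and S4-C1.

Does anything break? Nothing breaks outright, and the two remaining changes are changes of order. C6-N9 is drawn as a triple bond on the left and as a bond of the new ring on the right. C2-C1 is likewise a triple bond on the left and a ring bond on the right.

What do you get? You get a new five-membered ring of C6, N9, S4, C1 and C2, with both formal charges gone. C6 now bears the benzene ring, and C1 and C2 each still bear their hydrogen.

In this class two molecules meet at the saddle point; level, geometries and harmonic frequencies: B3LYP-D3(BJ)/def2-SVP, gas phase; both barriers count from the separated molecules. The energy that vibrations keep at absolute zero, the zero-point energy, differs between starting point and saddle point: that difference is added. The barrier goes from 6.2 kcal/mol in electronic energy to 6.9 kcal/mol with zero-point energy: by +0.7 kcal/mol. 337 reactions of the class are counted: their median correction is +0.5 kcal/mol, and four of five run from +0.3 kcal/mol to +0.8 kcal/mol. Adding 0.5 kcal/mol to the electronic barrier of each of these reactions gave the one with zero-point energy to within 0.3 kcal/mol in at least four cases in five: the margin to keep. Here: 6.7 kcal/mol by the sum, 6.9 kcal/mol by the calculation: 0.2 kcal/mol apart, inside the margin.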